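Two bonds have to break and none has to form in `CC(C)(C)Oc1ccc(-[c:1]2[n:8][s:7][c:4](=O)[o:2]2)s1>>CC(C)(C)Oc1ccc([C:1]#[N+:8][S-:7])s1.O=[C:4]=[O:2]`: C1-O2 and S7-C4. As drawn, from left to right, this step is a loss of carbon dioxide from a 1,3,4-oxathiazol-2-one to a nitrile sulfide. The reactant holds a five-membered ring of two carbons, one nitrogen, one oxygen and one sulfur. Going round it, C1 is joined to O2 and N8, N8 to S7, S7 to C4, and C4 back to O2. C4 also bears a carbonyl oxygen, and C1 bears a thiophene ring, which carries a tert-butoxy group on its other carbon next to sulfur. With C1-O2 and S7-C4 broken, C4 keeps O2 and the carbonyl oxygen, and these three atoms make up the carbon dioxide. C1, N8 and S7 stay as a chain on the thiophene ring. The product is drawn with a triple bond C1-N8, a positive formal charge on N8 and a negative one on S7.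

What does it cost to reach the saddle point between these two ends? How far does that figure differ from level to level, with the structures held as they are? And what separates the two sides of the step in energy? The saddle point and the minima on both sides were optimised at B3LYP-D3(BJ)/def2-SVP, and every other level here is a single point on those geometries. The level is B3LYP-D3(BJ)/def2-SVP in the gas phase and the energies are given in electronic energy, unless something else is named; a barrier is counted from the reactant at its lowest located minimum.

The shifts come first, counted from the geometry's own level. Of the five single-point levels, two carry the same leading name as the level of the geometry. For one of these two, in electronic energy in the gas phase, the change from B3LYP-D3(BJ)/def2-SVP to B3LYP/6-31G(d)//B3LYP-D3(BJ)/def2-SVP moves the barrier, counted from the reactant at its lowest located minimum, by 0.3 kcal/mol, which counts as about the same. For the other, in electronic energy in the gas phase, the change from B3LYP-D3(BJ)/def2-SVP to B3LYP-D3(BJ)/def2-TZVP//B3LYP-D3(BJ)/def2-SVP lowers the barrier, counted from the reactant at its lowest located minimum, by 1.2 kcal/mol. Three levels with other names remain. Taking them in turn, in electronic energy in the gas phase, the change from B3LYP-D3(BJ)/def2-SVP to M06-2X/6-311+G(d,p)//B3LYP-D3(BJ)/def2-SVP raises the barrier, counted from the reactant at its lowest located minimum, by 4.5 kcal/mol. Next, in electronic energy in the gas phase, the change from B3LYP-D3(BJ)/def2-SVP to PBE0-D3(BJ)/def2-TZVP//B3LYP-D3(BJ)/def2-SVP raises the barrier, counted from the reactant at its lowest located minimum, by 6.3 kcal/mol. Then, in electronic energy in the gas phase, the change from B3LYP-D3(BJ)/def2-SVP to ωB97M-V/def2-TZVP//B3LYP-D3(BJ)/def2-SVP raises the barrier, counted from the reactant at its lowest located minimum, by 7.4 kcal/mol.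

How high, then, is the barrier itself at each of these levels? With the saddle point and the minima on both sides kept as optimised at B3LYP-D3(BJ)/def2-SVP, the barrier in electronic energy above the reactant at its lowest located minimum in the gas phase comes to 33.2 kcal/mol at B3LYP-D3(BJ)/def2-SVP, 33.5 kcal/mol at B3LYP/6-31G(d), 32.0 kcal/mol at B3LYP-D3(BJ)/def2-TZVP, 37.7 kcal/mol at M06-2X/6-311+G(d,p), 39.5 kcal/mol at PBE0-D3(BJ)/def2-TZVP and 40.6 kcal/mol at ωB97M-V/def2-TZVP.

Now the reaction energies, in the same order of levels, beginning with the level of the geometry. The step as drawn comes with a reaction energy of 13.5 kcal/mol in electronic energy between the separate, relaxed molecules of the two sides at B3LYP-D3(BJ)/def2-SVP in the gas phase. The two levels of the same leading name give a reaction energy of 9.6 kcal/mol in electronic energy between the separate, relaxed molecules of the two sides at B3LYP/6-31G(d)//B3LYP-D3(BJ)/def2-SVP in the gas phase and a reaction energy of 11.1 kcal/mol in electronic energy between the separate, relaxed molecules of the two sides at B3LYP-D3(BJ)/def2-TZVP//B3LYP-D3(BJ)/def2-SVP in the gas phase. The next name brings a reaction energy of 15.1 kcal/mol in electronic energy between the separate, relaxed molecules of the two sides at M06-2X/6-311+G(d,p)//B3LYP-D3(BJ)/def2-SVP in the gas phase. The remaining two names bring a reaction energy of 20.6 kcal/mol in electronic energy between the separate, relaxed molecules of the two sides at PBE0-D3(BJ)/def2-TZVP//B3LYP-D3(BJ)/def2-SVP in the gas phase and a reaction energy of 22.0 kcal/mol in electronic energy between the separate, relaxed molecules of the two sides at ωB97M-V/def2-TZVP//B3LYP-D3(BJ)/def2-SVP in the gas phase.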